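Look at the reaction as drawn, and read off the groups that sit on and next to the reacting atoms: `C=CC[N:6]=[N+:3]=[N-:8].C/[CH:9]=[CH:2]/C=O>>C=CC[N:6]1[N:3]=[N:8][C@H:2](C=O)[C@H:9]1C`. The step drawn here, read from left to right, is a 1,3-dipolar cycloaddition of an azide to an alkene.

What do you have on the left? The azide `C=CC[N:6]=[N+:3]=[N-:8]` is a chain of three nitrogens, N6, N3 and N8. N6 carries an allyl group through its methylene end, N3 in the middle has the formal plus charge, and N8 at the end of the chain has the formal minus charge. The alkene `C/[CH:9]=[CH:2]/C=O` has its double bond between C9 and C2. C9 carries a methyl group and a hydrogen, C2 carries an aldehyde group and a hydrogen, and the methyl and aldehyde groups are drawn trans across the double bond. The two ends of this alkene carry different groups, so which nitrogen bonds to which carbon? As drawn, N6-C9 forms at the carbon with the methyl group, and N8-C2 forms at the carbon with the aldehyde group. That makes two new bonds. And the multiple bonds? N6-N3 drops to a single bond, and C9-C2 drops to a single bond. N3-N8 is drawn as a double bond on both sides of the arrow. The terminal double bond of the allyl group and the carbon-oxygen double bond of the aldehyde group are drawn unchanged. At the saddle point, the reacting atoms form a ring of five atoms, and the aldehyde's carbonyl group there is s-cis to the reacting C9-C2 double bond.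

What is new in the product `C=CC[N:6]1[N:3]=[N:8][C@H:2](C=O)[C@H:9]1C`? It has a five-membered ring of N6, N3, N8, C2 and C9, it carries no formal charges, and C2 and C9 are drawn as stereocentres.

On geometries from B3LYP-D3(BJ)/def2-SVP throughout: electronic energies in the gas phase, with barriers from the separated molecules. At B3LYP-D3(BJ)/def2-SVP this step's barrier is 8.5 kcal/mol, at ωB97M-V/def2-TZVP 16.1 kcal/mol: a move by +7.6 kcal/mol. In its class, 443 steps computed alike, the same change comes to +6.3 kcal/mol in the median and to between +5.4 kcal/mol and +7.2 kcal/mol in eight of ten: this step lies over the upper end of that span. Add the class's median to a barrier at B3LYP-D3(BJ)/def2-SVP: in eight of ten or more of these steps the sum lay within 0.9 kcal/mol of the barrier at ωB97M-V/def2-TZVP; on a next step of the class allow for as much. Held against this step: the sum, 14.8 kcal/mol, lies 1.3 kcal/mol from the barrier at ωB97M-V/def2-TZVP, 16.1 kcal/mol: outside the allowance.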